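`CC(C)(C)O[C@:4]1(C)[CH:2]=[CH:3][CH2:6]1>>CC(C)(C)O/[C:4](C)=[CH:2]/[CH:3]=[CH2:6]`

`C[C@@:4]1(C(F)(F)C(F)(F)F)[CH:2]=[CH:3][CH2:6]1>>C/[C:4](C(F)(F)C(F)(F)F)=[CH:2]\[CH:3]=[CH2:6]`

Taken from left to right as drawn, the one reaction is an electrocyclic ring opening of a cyclobutene and so is the other.

Both reactions share the same four carbons and make the same cut between them. The left-hand side of each is a four-membered ring of C4, C2, C3 and C6, with a double bond between C2 and C3, a ring methylene at C6, and a methyl group plus one other group on C4. The right-hand side of each is an open chain of those four carbons, with a methylene end at C6 and C4 at the other end. Read from left to right, C4-C6 breaks and the ring is gone. C4-C2 rises to a double bond, C3-C6 rises to a double bond, and C2-C3 drops to a single bond.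

The one group that is changed is the other group on C4. In the tert-butoxy member it is a tert-butoxy group, joined to C4 through its oxygen. In the pentafluoroethyl member it is a pentafluoroethyl group, joined to C4 through a carbon bearing two fluorines. On the left-hand side that group sits on the ring atom C4, one end of the bond that breaks. On the right-hand side it sits on C4 again, one end of the double bond to C2.

A difference of 1.0 kcal/mol or less is too close to call; above that, the lower reaction energy is the more negative or less positive one; neither the kind of energy nor the level changes: each number is an electronic reaction energy at B3LYP-D3(BJ)/def2-SVP; both reaction energies are defined alike: the difference between the reactant and the product, each at its lowest located minimum, with the left-hand side subtracted; reactants and products keep their gas-phase structures, and the solvent model is applied to these in a single-point calculation.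

In the gas phase the tert-butoxy member shows a reaction energy of -17.7 kcal/mol, the pentafluoroethyl member one of -11.7 kcal/mol, so that the tert-butoxy member lies 6.0 kcal/mol lower.

The tert-butoxy member has a reaction energy of -18.7 kcal/mol in a conductor-like polarizable continuum model of acetonitrile, the pentafluoroethyl member one of -12.1 kcal/mol; the tert-butoxy member's reaction energy is the lower of the two, by 6.6 kcal/mol.

The difference, the pentafluoroethyl member's reaction energy less the tert-butoxy member's, is itself a reaction energy: that of a formal exchange, the pentafluoroethyl member's reaction run forwards and the tert-butoxy member's run backwards.

As the medium changes, the tert-butoxy member's reaction energy shifts by -1.0 kcal/mol, the pentafluoroethyl member's by -0.4 kcal/mol: the difference goes from +6.0 kcal/mol to +6.6 kcal/mol, a change of 0.6 kcal/mol.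

Within the class (177 counted pairs from 120 reactions), a pair's difference changes by a median of 0.3 kcal/mol, against 0.6 kcal/mol for a reaction energy alone, both as sizes; in eight pairs out of ten the change is 0.7 kcal/mol or less; for the 114 pairs that can be ranked in the gas phase, the ranking in the conductor-like model of acetonitrile is the same in 107, reversed in none and too close to call in 7; this pair is part of that count.

Looking ahead to the next pair of this class, no correction is applied: the difference in the gas phase is taken over in the conductor-like model of acetonitrile, and eight times out of ten that misses by 0.7 kcal/mol or less; the ranking is kept in 107 of 114 ranked pairs; one reaction energy alone shifts by 0.6 kcal/mol in the median, at least double the 0.3 kcal/mol of a difference; agreement between the two settings is counted; the accuracy of the continuum model is a separate matter.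

This pair: a change of 0.6 kcal/mol in the difference, within the 0.7 kcal/mol that covers eight pairs in ten; in the gas phase as in the conductor-like model of acetonitrile, the lower reaction energy belongs to the tert-butoxy member.

How often such an estimate holds was counted on some computed cases of the class; for further cases it may hold less often.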